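Here is the drawing the forecaster saw, and today you start from exactly what it saw: `Cc1ccc(-[n:4]2[n:1][n:7][c:8](-c3ccccc3)[n:6]2)cc1>>Cc1ccc([N-:4][N+:6]#[C:8]c2ccccc2)cc1.[N:1]#[N:7]`. The forecaster thought at once of the cost: an aromatic ring would be lost and a high-energy dipole would be created. The step drawn here, read from left to right, is a loss of dinitrogen from a 2,5-disubstituted tetrazole to a nitrile imine.

Before we go on, read the drawing with me. The reactant is a five-membered ring of four nitrogens and one carbon, with an aryl group on one nitrogen and another on the carbon. Walk round the ring: N4 is bonded to N1, N1 to N7, N7 to C8, C8 to N6, and N6 back to N4. N4 carries the methyl-bearing aryl group, and C8 carries the phenyl group. What must go? C8-N7 breaks and N4-N1 breaks. N1 and N7 leave as dinitrogen. What remains is the chain of N4, N6 and C8, drawn with a negative charge on N4, a positive charge on N6 and a triple bond from N6 to C8.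

What could pay for all that? The forecaster reasoned that the very strong bond in dinitrogen would repay only part of the cost. It assumed that the two aryl groups would lower the barrier somewhat and would leave its essential character alone. The forecaster inferred a figure for the barrier from the strong heating that such a step should need.

Now, how would the two breaking bonds look at the saddle point? The forecaster expected C8-N7 to be the longer of the two there, because the carbon could pass its electrons into the forming triple bond to N6. It reasoned that N4-N1 would stretch less, since the nitrogen with the aryl group should hold its lone pair until the dipole had nearly formed. The forecaster guessed a distance for each of the two. And where on the path would the saddle point lie? The forecaster concluded that the transition state should resemble the products and lie late, because the step should cost energy and both bonds should already be well stretched.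

Now you can set the calculation beside all this. The level is ωB97M-V/def2-TZVP//B3LYP-D3(BJ)/def2-SVP in the gas phase and the energies are given in electronic energy, unless something else is named; a barrier is counted from the minimum at the reactant end of the path. How do the two ends of the path compare? The calculation finds a reaction energy of 21.9 kcal/mol in electronic energy between the minima at the two ends of the path at ωB97M-V/def2-TZVP//B3LYP-D3(BJ)/def2-SVP in the gas phase. And how high is the climb between them? What comes out is a barrier in electronic energy above the minimum at the reactant end of the path at ωB97M-V/def2-TZVP//B3LYP-D3(BJ)/def2-SVP in the gas phase that comes to 47.7 kcal/mol. The blind forecast of 40.0 kcal/mol for the barrier in electronic energy above the minimum at the reactant end of the path at ωB97M-V/def2-TZVP//B3LYP-D3(BJ)/def2-SVP in the gas phase was 7.7 kcal/mol too low.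

Turn to the geometry, and take C8-N7 on its own. The optimised structures have C8-N7 at 1.36 Å at the reactant end of the path and C8-N7 at 1.79 Å at the transition state. The forecast of 2.05 Å for C8-N7 was 0.26 Å too long. The other breaking bond runs from N4-N1 at 1.33 Å at the reactant end of the path to N4-N1 at 2.22 Å at the transition state. The forecast of 1.80 Å for N4-N1 was 0.42 Å too short.

The transition state has a single imaginary frequency of 406i cm-1. What moves in that mode? C8-N7 makes up 87% of the stretching of the two breaking bonds in the imaginary mode, and N4-N1 makes up 13% of the stretching of the two breaking bonds in the imaginary mode.

How far have the bonds come at that point? Bond orders are Wiberg bond orders in the IAO basis and charges are IAO charges, at B3LYP-D3(BJ)/def2-SVP. For the breaking bonds you read C8-N7 with a bond order of 0.52 at the transition state and N4-N1 with a bond order of 0.28. For the bonds that remain in the two fragments you read C8-N6 with a bond order of 1.84 and N1-N7 with a bond order of 2.54. In terms of progress, C8-N7 has made 61% of its change in bond order, and N4-N1 has made 78% of its change in bond order. The two breaking bonds have made 69% of their change in bond order on average.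

Look at the atoms as well. The calculation places on the aryl-bearing nitrogen N4 with a charge of 0.16 e at the reactant end of the path and N4 with a charge of -0.17 e at the transition state. In the leaving fragment you find N7 with a charge of -0.21 e at the reactant end of the path and N7 with a charge of -0.05 e at the transition state.

Which of the two breaking bonds moves on the path, and in what sequence? Along the path N4-N1 changes before C8-N7. Along the path the bonds change in one stage. As for where the transition state stands, the blind forecast that the transition state would be late holds: the transition state is late.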